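The step as drawn is `Clc1cccc(-c2cccc[n:3]2)c1.[CH2:1]1[O:8][O:5]1>>Clc1cccc(-c2cccc[n+:3]2[O-:8])c1.[CH2:1]=[O:5]`. The step drawn here, read from left to right, is an oxidation of a pyridine at nitrogen to its N-oxide by a dioxirane. The reacting nitrogen, N3, is the ring nitrogen of the pyridine `Clc1cccc(-c2cccc[n:3]2)c1`. One of the two ring carbons next to N3 bears an aryl group, a benzene ring attached through a carbon-carbon single bond and carrying a chlorine meta to that link. The other ring carbon next to N3 bears a hydrogen. N3 itself carries no hydrogen and no formal charge; it has its two ring bonds and a lone pair. The oxygen comes from `[CH2:1]1[O:8][O:5]1`, a three-membered ring built from C1, O8 and O5. C1 is a plain methylene end with two hydrogens and no further group, and it is bonded to both oxygens, which are also bonded to each other. Neither oxygen carries anything beyond those two ring bonds. N3-O8 forms. O8-O5 breaks and O8-C1 breaks, which takes O8 out of the three-membered ring and passes it to the pyridine as a single atom. O5-C1 rises to a double bond. In the product `[O-:8][n+:3]1ccccc1-c1cccc(Cl)c1`, N3 bears a formal positive charge and O8, bonded to N3 alone, a formal negative charge. C1 and O5 leave as formaldehyde, `C=O`. Counted from the separated molecules: electronic energies, gas phase, geometries from B3LYP-D3(BJ)/def2-SVP throughout. At B3LYP-D3(BJ)/def2-SVP this step's barrier is 9.6 kcal/mol, at B3LYP-D3(BJ)/def2-TZVP 10.2 kcal/mol: a move by +0.6 kcal/mol. Its class, 33 steps computed alike, has a median of +0.9 kcal/mol for that change, with eight of ten from +0.2 kcal/mol to +2.2 kcal/mol: this step lies inside that span. The allowance is larger than the size of the class's median move, +0.9 kcal/mol, and carries more weight; the barrier at B3LYP-D3(BJ)/def2-TZVP of a next step computed alike is estimated by its barrier at B3LYP-D3(BJ)/def2-SVP with the class's median added, give or take 1.3 kcal/mol: among the steps counted the allowance covered eight of ten or more. Left as they are, this step's two barriers are 0.6 kcal/mol apart; counting the median in, the sum is 10.5 kcal/mol, the distance 0.3 kcal/mol: within the allowance. This step does not belong to the 33 steps counted.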